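Which bonds change in this step, and what is attached at each atom that takes part?

Look at the drawing, `C[N:4]1[C:6](=[O:8])[C:2](=O)[C:7](Cl)=[C:3]1C1CCC1>>C/[N:4]=[C:3](\C1CCC1)[C:7](Cl)=[C:2]=O.[C-:6]#[O+:8]`: a methyl group stands on N4, a cyclobutyl group on C3 and a chlorine atom on C7. The step drawn here, read from left to right, is a loss of carbon monoxide from a pyrrole-2,3-dione to an imidoylketene.

The reactant is a five-membered ring of N4, C6, C2, C7 and C3. C6 and C2 are neighbouring ring carbons, each carrying a carbonyl oxygen, and O8 is the oxygen on C6. C7 and C3 are joined by the double bond of the ring. Two bonds break, N4-C6 and C6-C2. Both are bonds of C6, which leaves with O8 as carbon monoxide. C6-O8 is drawn double in the reactant and triple in carbon monoxide. The open chain that remains runs from N4 through C3 and C7 to C2. N4-C3 rises to a double bond, the imidoyl end of the product. C7-C3 drops to a single bond. C2-C7 rises to a double bond, and C2 then stands between two double bonds, the ketene end of the product.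

Every barrier is taken from the reactant at its lowest located minimum; a solvent model enters by single points alone, on the geometries optimised in the gas phase; all barriers rest on electronic energies from B3LYP-D3(BJ)/def2-SVP. The barrier of this step is 53.4 kcal/mol in the gas phase, 56.6 kcal/mol in a conductor-like polarizable continuum model of toluene, a shift of +3.2 kcal/mol with the change of medium. Taking the 245 counted steps of the class together, this change of medium moves the barrier by +2.8 kcal/mol in the median; +2.1 kcal/mol to +3.2 kcal/mol covers eight of ten steps; this step is one of the counted; it lies at the upper edge of that span. When a further step of the class is taken up, the class's rule gives that step's barrier in the conductor-like model of toluene as the one in the gas phase plus 2.8 kcal/mol, plus or minus 0.7 kcal/mol (so far does the span reach from its median); that margin is on the change of medium alone. This step's barrier by the rule is 53.4 kcal/mol plus 2.8 kcal/mol, which is 56.2 kcal/mol; in the conductor-like model of toluene the calculation finds 56.6 kcal/mol; the two lie 0.4 kcal/mol apart, inside the margin; with nothing added the gap would be 3.2 kcal/mol.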